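Begin with me at the reactant end of the path, with the anion `CCOC(=O)[C:4]1([C:6](=[O:2])[N-:1][O:7][C:3](C)=O)CCC1` as drawn. Take a moment and read it from the left. You see an ethyl ester group on C4, and C4 is a ring carbon. The molecule holds one ring, of four carbon atoms. C4 also carries C6, a carbonyl carbon with its double bond to O2. C6 is joined to N1, and N1 bears the negative charge of the anion. N1 in turn is joined to O7, and O7 is linked through C3 to an acetyl group's carbonyl and methyl. So you have a chain running outward from the ring: C4, C6, N1, O7, C3. Keep that chain in front of you.

Now set the two sides next to each other: `CCOC(=O)[C:4]1([C:6](=[O:2])[N-:1][O:7][C:3](C)=O)CCC1>>CCOC(=O)[C:4]1([N:1]=[C:6]=[O:2])CCC1.C[C:3](=O)[O-:7]`. What kind of step is this? The step drawn here, read from left to right, is a Lossen rearrangement of an O-acyl hydroxamate anion to an isocyanate and a carboxylate ion. Read the right-hand side with care. In the isocyanate, N1 is bonded directly to C4, and C6 is bonded to N1 and O2. In the other product, O7 stays on C3 and carries the negative charge. So C4-N1 forms, and C4-C6 and N1-O7 break. That gives you one bond that forms and two that break. C6-N1 rises to a double bond.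

You need two conventions for what comes next. Energies are given in electronic energy at B3LYP-D3(BJ)/ma-def2-SVP (with p functions on hydrogen) in a conductor-like polarizable continuum model of water and a barrier is counted from the minimum at the reactant end of the path, unless something else is named; the geometries were optimised in that medium too. By bond order is meant the Wiberg bond order in the IAO basis.

Where does the transition state lie? The transition state is reached at 35% of the stretch of the path in which the bonds change. Look at the three bonds at that spot, C4-N1, C4-C6 and N1-O7: 35% into the stretch of the path in which the bonds change, the electronic energy at B3LYP-D3(BJ)/ma-def2-SVP (with p functions on hydrogen) in a conductor-like polarizable continuum model of water stands at 28.0 kcal/mol above the minimum at the reactant end of the path; C4-N1 is 2.11 Å long (bond order 0.26), C4-C6 is 1.82 Å long (0.48), N1-O7 is 2.14 Å long (0.26). How high is the climb to that spot? The calculation gives a 28.0 kcal/mol barrier at B3LYP-D3(BJ)/ma-def2-SVP (with p functions on hydrogen) in a conductor-like polarizable continuum model of water, in electronic energy, above the minimum at the reactant end of the path. Beside it stands a 32.6 kcal/mol barrier at ωB97M-V/def2-TZVP//B3LYP-D3(BJ)/ma-def2-SVP (with p functions on hydrogen) in a conductor-like polarizable continuum model of water, in electronic energy, above the minimum at the reactant end of the path.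

Do the bonds change together or one after the other? Along the path C4-N1 lags behind N1-O7. Along the path the bonds change in one stage.

Now look at C4-N1, C4-C6 and N1-O7 again: 97% into the stretch of the path in which the bonds change, the electronic energy at B3LYP-D3(BJ)/ma-def2-SVP (with p functions on hydrogen) in a conductor-like polarizable continuum model of water stands at 13.4 kcal/mol below the minimum at the reactant end of the path; C4-N1 is 1.50 Å long (bond order 0.88), C4-C6 is 2.20 Å long (0.04), N1-O7 is 2.78 Å long (0.01). At 97% of that stretch the path is not yet at its end: the energy there lies 20.2 kcal/mol above the minimum at the product end of the path. The step comes out with a reaction energy of -33.6 kcal/mol at B3LYP-D3(BJ)/ma-def2-SVP (with p functions on hydrogen) in a conductor-like polarizable continuum model of water, in electronic energy, between the minima at the two ends of the path.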